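`Cl[C:1]1=[CH:9]C[CH:6]=[CH:7]1.N#C[C:4]#[C:8]C#N`

Let us start with the ring in which the bonds change: at the saddle point the reacting atoms C9, C1, C7, C6, C8 and C4 close a ring of six. We draw the two molecules side by side, the chlorinated cyclopentadiene `Cl[C:1]1=[CH:9]C[CH:6]=[CH:7]1` and the alkyne `N#C[C:4]#[C:8]C#N`, which carries a cyano group at each end. In the diene, C1 bears the chlorine and is double-bonded to C9; C6 and C7 make the other double bond, and C1-C7 is the single bond between them. A methylene group links C9 to C6 and closes the five-membered carbocycle.

Now we walk around the ring. C9-C4 forms and C6-C8 forms, and these are the two new bonds. C9-C1 drops to a single bond, and C7-C6 drops to a single bond as well. C1-C7 rises to a double bond. The alkyne bond C4-C8 ends as a double bond in the product. What we arrive at is the bicycle `N#C[C:4]1=[C:8](C#N)[C@H:6]2C[C@@H:9]1[C:1](Cl)=[CH:7]2`, with the methylene group as the bridge and the chlorine still on C1.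

All structures, the saddle point and the minima on both sides of it, were optimised at B3LYP-D3(BJ)/def2-SVP, and every other level we bring in is a single point on those structures. So here is what stays open at the whiteboard. How high is the barrier at the geometry's own level? What do the other two levels make of the same saddle point, and by how much does each number differ?

Before any energy goes on the board we fix our convention: unless something else is named, an energy here is an electronic energy at B3LYP-D3(BJ)/def2-SVP in the gas phase, and a barrier is counted from the separated molecules. For the climb itself the calculation finds a barrier in electronic energy above the separated molecules at B3LYP-D3(BJ)/def2-SVP in the gas phase that comes to 7.2 kcal/mol. For the step as a whole there is a reaction energy of -39.5 kcal/mol in electronic energy between the separate, relaxed molecules of the two sides at B3LYP-D3(BJ)/def2-SVP in the gas phase.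

Now the single points come onto the board, one by one. Here we obtain a barrier in electronic energy above the separated molecules at M06-2X/6-31G(d)//B3LYP-D3(BJ)/def2-SVP in the gas phase that comes to 9.6 kcal/mol. As for the shift, set against B3LYP-D3(BJ)/def2-SVP, M06-2X/6-31G(d)//B3LYP-D3(BJ)/def2-SVP raises the barrier, counted from the separated molecules, by 2.4 kcal/mol, both in electronic energy in the gas phase. The same single points give a reaction energy of -44.1 kcal/mol in electronic energy between the separate, relaxed molecules of the two sides at M06-2X/6-31G(d)//B3LYP-D3(BJ)/def2-SVP in the gas phase.

One entry remains, and for the reaction energy it returns a reaction energy of -46.0 kcal/mol in electronic energy between the separate, relaxed molecules of the two sides at PBE0-D3(BJ)/def2-TZVP//B3LYP-D3(BJ)/def2-SVP in the gas phase. For the saddle point we then write down a barrier in electronic energy above the separated molecules at PBE0-D3(BJ)/def2-TZVP//B3LYP-D3(BJ)/def2-SVP in the gas phase that comes to 6.2 kcal/mol.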